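Notes on this one, so I can rebuild it from the structures later. Reactant end: two separate molecules, every bond still as drawn. The whole step: `CC(=O)[N-:6]/[N+:5](C)=[N:4]/C.C[C:8](CC#N)=[CH2:2]>>CC(=O)[N:6]1[N:5](C)[N:4](C)[CH2:2][C@:8]1(C)CC#N`.

The step drawn here, read from left to right, is a 1,3-dipolar cycloaddition of an azimine to an alkene.

Take one partner, `CC(=O)[N-:6]/[N+:5](C)=[N:4]/C`. It holds a chain of three nitrogens, N6, N5 and N4. N6 carries the acetyl group and the formal negative charge. N5 carries a methyl group and the formal positive charge, and N4 carries the other methyl group. N4-N5 is drawn as the double bond of the chain, N5-N6 as a single bond. The other partner, `C[C:8](CC#N)=[CH2:2]`, is an alkene with a methylene end at C2. Its second alkene carbon, C8, holds a methyl group and a cyanomethyl group. The labels pair the ends of the nitrogen chain with the alkene carbons: N4 with C2, N6 with C8.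

Now the product, `CC(=O)[N:6]1[N:5](C)[N:4](C)[CH2:2][C@:8]1(C)CC#N`. N4-C2 and N6-C8 are the new bonds, and the ring they close has five members: N6, N5, N4, C2 and C8. N4-N5 drops to a single bond, C2-C8 drops to a single bond, and the formal charges on N6 and N5 are gone. C8 is a stereocentre, with N6 and C2 as its ring neighbours and the methyl and cyanomethyl groups as its other two substituents. The acetyl group stays on N6, each methyl group stays on its nitrogen, and the cyano group takes no part in the drawn change. The transition state on this path is the endo one, with methyl as the reference group.

Two things to pin down for the numbers. Barriers are counted from the complex of the two partners; unless something else is named they are given in electronic energy, in the gas phase, at B3LYP-D3(BJ)/def2-SVP. Charges are IAO charges and bond orders are Wiberg bond orders in the IAO basis.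

Where does the transition state lie? The transition state lies at 46% of the stretch of the path in which the bonds change. Look at N4-C2 and N6-C8 at that saddle point: 46% into the stretch of the path in which the bonds change, the electronic energy at B3LYP-D3(BJ)/def2-SVP in the gas phase stands at 18.1 kcal/mol above the complex of the two partners; N4-C2 is 2.01 Å long (bond order 0.46), N6-C8 is 2.30 Å long (0.30).

How far have the bond changes come at the transition state? Judged by how far the bond changes have come, the transition state is early.

How high is the climb? The calculation gives an 18.1 kcal/mol barrier in electronic energy above the complex of the two partners at B3LYP-D3(BJ)/def2-SVP in the gas phase, and beside it stands a 22.5 kcal/mol barrier in electronic energy above the complex of the two partners at ωB97M-V/def2-TZVP//B3LYP-D3(BJ)/def2-SVP in the gas phase. The path runs in one stage.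

Then back to N4-C2 and N6-C8: 98% into the stretch of the path in which the bonds change, the electronic energy at B3LYP-D3(BJ)/def2-SVP in the gas phase stands at 14.9 kcal/mol below the complex of the two partners; N4-C2 is 1.48 Å long (bond order 0.98), N6-C8 is 1.67 Å long (0.85).

In the calculation, at 98% of that stretch the path is not yet at its end: the energy there lies 14.7 kcal/mol above the minimum at the product end of the path. The whole step has a reaction energy in electronic energy between the minima at the two ends of the path at B3LYP-D3(BJ)/def2-SVP in the gas phase that comes to -29.6 kcal/mol.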